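At the reactant end of the path two molecules lie side by side with every bond still as drawn. One is the nitrile oxide `Fc1ccc([C:6]#[N+:5][O-:7])cc1`, in which the carbon C6 carries the fluorophenyl ring, is triply bonded to the positively charged N5, and N5 in turn holds the negatively charged O7. The other is the alkyne `C[C:1]#[C:4]C=O`, whose triple bond joins C1, the carbon with the methyl group, to C4, the carbon with the formyl group. The product `C[c:1]1[o:7][n:5][c:6](-c2ccc(F)cc2)[c:4]1C=O` is a five-membered ring made of C1, O7, N5, C6 and C4, with the methyl group, the aryl group and the formyl group at the positions their carbons had at the outset.

Reading the two sides against each other gives the list of changes. C6-C4 forms and O7-C1 forms, so the ring closes through one carbon-carbon and one carbon-oxygen bond. The triple bonds of both reactants are drawn with reduced order in the product. The reacting atoms form a ring of five at the transition state.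

Several questions remain open after this reading of the structures. How far apart are the bonding partners where the changes set in, and what is the energy there? Where on the path does the transition state lie? How high is the barrier? Do the bonds change in one stage or in several? And where does the path end?

Two conventions are needed for the answers: by bond order is meant the Wiberg bond order in the IAO basis, by charge the IAO charge; and energies are given in electronic energy at B3LYP-D3(BJ)/def2-SVP in the gas phase, unless something else is named, and a barrier is counted from the complex of the two partners.

The place to look at the start of the stretch is the pair of gaps between the two molecules, from C6 to C4 and from O7 to C1. In the calculation, at 2% of the stretch of the path in which the bonds change the electronic energy at B3LYP-D3(BJ)/def2-SVP in the gas phase is 11.9 kcal/mol above the complex of the two partners, with C6-C4 at 2.62 Å (bond order 0.05), O7-C1 at 2.43 Å (0.08).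

The next thing to locate is the top of the profile. According to the computed path, the transition state lies at 29% of the stretch of the path in which the bonds change, and judged by how far the bond changes have come, the transition state is early. As for the two new bonds there, O7-C1 and C6-C4 are about equally far along at the transition state. The optimised saddle point corresponds to a barrier in electronic energy above the complex of the two partners at B3LYP-D3(BJ)/def2-SVP in the gas phase that comes to 17.2 kcal/mol. A single-point energy on the same geometries yields a barrier in electronic energy above the complex of the two partners at ωB97M-V/def2-TZVP//B3LYP-D3(BJ)/def2-SVP in the gas phase that comes to 18.0 kcal/mol.

On the number of stages, along the path the bonds change in one stage.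

What remains is the product end, where the same two distances are to be read as bonds of the finished ring: at 100% of the stretch of the path in which the bonds change the electronic energy at B3LYP-D3(BJ)/def2-SVP in the gas phase is 54.4 kcal/mol below the complex of the two partners, with C6-C4 at 1.53 Å (bond order 1.13), O7-C1 at 1.40 Å (1.10).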